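I take the reaction as drawn: `c1cc(/[CH:7]=[CH:3]/C(O[C@H]([C@H]2O[C@H]3[C@H](OC(C3)=O)[C@H]2O)c2ccccc2)=O)ccc1.[CH:4]1[CH:5]=[CH:1]C[CH:8]=1>>[C@@H:7]1([C@H:1]2C[C@H:8]([CH:4]=[CH:5]2)[C@@H:3]1C(O[C@@H](c1ccccc1)[C@@H]1[C@@H]([C@H]2OC(C[C@H]2O1)=O)O)=O)c1ccccc1`. I begin with the bonds. C7-C1 forms. C3-C8 forms. On the drawn structures, no pair of atoms loses its bond entirely. C3-C7 becomes single. C1-C5 becomes single. C4-C8 becomes single. C5-C4 turns into a double bond. Read left to right, the step is a Diels-Alder reaction.

Now I read the neighbours of the reacting atoms. The substrate holds the C3-C7 double bond, and each of these carbons bears one hydrogen. C3 carries the ester carbonyl. C7 carries a phenyl ring. These two groups stand on opposite sides of the double bond. The ester oxygen is bound to a carbon bearing a second phenyl ring and a system of two fused five-membered rings. The cyclopentadiene holds C1, C5, C4 and C8 in a chain. A methylene group joins C1 and C8. In the product, that methylene bridges C1 and C8, and C4-C5 is the one double bond left from the cyclopentadiene.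

The two alkene carbons carry different groups. That gives me my questions. Are the two new bonds equally long at the transition state? How much bond order has each gained? Which partner gives up charge? How large is the barrier, and where does the step end? Both energies and geometries were obtained with OrbMol v2, which is a neural network potential. The potential imitates ωB97M-V/def2-TZVPD. Energies and geometries both include a correction from a small network trained on similar steps at the potential's target DFT level.

I take the lengths now. C3-C8 at the saddle point, 2.27 Å, is longer than C7-C1, 2.12 Å. For scale, the product has C7-C1 at 1.57 Å at the product end of the path and C3-C8 at 1.57 Å in the path's last minimum.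

Next I need the bond orders. The charges and the Wiberg bond orders were computed with GFN2-xTB. The two new contacts show a C7-C1 bond order of 0.37 at the saddle and a C3-C8 bond order of 0.28. What about the bonds drawn double in the reactants? The saddle point has a C3-C7 bond order of 1.40 in the transition structure, along with a C1-C5 bond order of 1.43 and a C4-C8 bond order of 1.46. The bond drawn single inside the cyclopentadiene shows a C5-C4 bond order of 1.41.

Now the charge question. Which partner gives? The cyclopentadiene has given up electron density at the saddle point, and the substrate has taken up electron density at the transition state.

That leaves the energies. The scale is gas-phase electronic energy, from the partners' complex. Computed, the step faces an 18.9 kcal/mol barrier. Where does the step end? The calculation assigns it a -18.6 kcal/mol reaction energy, from the first minimum to the last. The start is one located arrangement of the partners, in one conformer, which need not be the lowest. The carbonyl group on the alkene lies under the diene (endo), and the other approach is not told here.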